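I begin with the drawing: `C1CC1[N+:8](=[CH2:3])[O-:7].C[C:2]#[C:1]c1ccoc1>>C[C:2]1=[C:1](c2ccoc2)[O:7][N:8](C2CC2)[CH2:3]1`. N8 carries a cyclopropyl group and a formal plus charge. It is bonded to the methylene end C3 and to O7, which carries a formal minus charge. On the alkyne, C2 carries a methyl group and C1 a furyl group. Two bonds must form: C3-C2 and O7-C1. C3-N8 drops to a single bond, and C1-C2 drops to a double bond. The product holds a ring of five atoms.

As drawn, from left to right, this step is a 1,3-dipolar cycloaddition of a nitrone to an alkyne.

Now, how hard should this be? The forecaster reasoned that an internal alkyne should react more sluggishly than a terminal one. It reasoned that the linear alkyne should have to bend considerably on the way to the transition state. It expected conjugation with the furyl group to dull the alkyne toward the nitrone carbon. The forecaster expected a barrier above that of an activated alkene.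

And the far end? The forecaster expected a strong release of energy over the whole step. It reasoned that two new bonds should replace one alkyne pi bond and the weak pi character of the nitrogen-oxygen link, a mistaken tally, since the pi bond that the nitrone gives up is that of C3-N8. It thought that losing the charge separation of the nitrone should help. It expected some tempering from the lost conjugation of the alkyne with the furyl ring, a mistaken premise, since that ring stays conjugated with the C1-C2 double bond in the product.

I fix my frame first. The setting, unless another is named: electronic energy, ωB97M-V/def2-TZVP//B3LYP-D3(BJ)/def2-SVP, the gas phase, with a barrier measured from the separated molecules. The saddle point stands at a barrier of 14.6 kcal/mol in electronic energy above the separated molecules at ωB97M-V/def2-TZVP//B3LYP-D3(BJ)/def2-SVP in the gas phase. The blind forecast of 21.0 kcal/mol for the barrier in electronic energy above the separated molecules at ωB97M-V/def2-TZVP//B3LYP-D3(BJ)/def2-SVP in the gas phase proved 6.4 kcal/mol too high.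

I change the kind of energy, one step at a time. Zero-point energy comes in, and I land on a barrier of 15.9 kcal/mol in electronic energy with zero-point energy above the separated molecules at ωB97M-V/def2-TZVP//B3LYP-D3(BJ)/def2-SVP in the gas phase. Enthalpy gives a barrier of 15.3 kcal/mol in enthalpy above the separated molecules at ωB97M-V/def2-TZVP//B3LYP-D3(BJ)/def2-SVP in the gas phase. Free energy gives a barrier of 29.7 kcal/mol in free energy (harmonic, 1 atm) above the separated molecules at ωB97M-V/def2-TZVP//B3LYP-D3(BJ)/def2-SVP in the gas phase. The other treatment of low modes gives a barrier of 29.9 kcal/mol in free energy (low modes after Grimme, 1 atm) above the separated molecules at ωB97M-V/def2-TZVP//B3LYP-D3(BJ)/def2-SVP in the gas phase.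

The standard state of a free energy says at which pressure or concentration each molecule is counted, and for dissolved molecules that is a fixed molar concentration. With that choice I reach a barrier of 27.8 kcal/mol in free energy (harmonic, 1 M) above the separated molecules at ωB97M-V/def2-TZVP//B3LYP-D3(BJ)/def2-SVP in the gas phase. Both changes at once give a barrier of 28.0 kcal/mol in free energy (low modes after Grimme, 1 M) above the separated molecules at ωB97M-V/def2-TZVP//B3LYP-D3(BJ)/def2-SVP in the gas phase.

Now I keep the geometries and swap the method. With the saddle point and the minima on both sides kept as optimised at B3LYP-D3(BJ)/def2-SVP, the barrier in electronic energy above the separated molecules in the gas phase comes to 9.5 kcal/mol at B3LYP-D3(BJ)/def2-SVP, 14.1 kcal/mol at B3LYP-D3(BJ)/def2-TZVP, 16.7 kcal/mol at ωB97X-D/def2-TZVP and 14.6 kcal/mol at ωB97M-V/def2-TZVP. I take the shifts one at a time. In electronic energy in the gas phase, the change from B3LYP-D3(BJ)/def2-SVP to B3LYP-D3(BJ)/def2-TZVP//B3LYP-D3(BJ)/def2-SVP raises the barrier, counted from the separated molecules, by 4.6 kcal/mol. Next I check the other functional. In electronic energy in the gas phase, the change from B3LYP-D3(BJ)/def2-SVP to ωB97X-D/def2-TZVP//B3LYP-D3(BJ)/def2-SVP raises the barrier, counted from the separated molecules, by 7.2 kcal/mol.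

Continuum solvent comes last. The barrier, counted from the separated molecules, rises by 3.0 kcal/mol on the way from the gas phase into a conductor-like polarizable continuum model of acetonitrile, at B3LYP-D3(BJ)/def2-SVP, in electronic energy. The second model of that solvent is next. The barrier, counted from the separated molecules, rises by 2.7 kcal/mol on the way from the gas phase into the SMD (solvation model based on density) continuum model of acetonitrile, at B3LYP-D3(BJ)/def2-SVP, in electronic energy. I move to the other solvent. The barrier, counted from the separated molecules, rises by 1.7 kcal/mol on the way from the gas phase into a conductor-like polarizable continuum model of toluene, at B3LYP-D3(BJ)/def2-SVP, in electronic energy. Its second model remains. The barrier, counted from the separated molecules, rises by 2.1 kcal/mol on the way from the gas phase into the SMD (solvation model based on density) continuum model of toluene, at B3LYP-D3(BJ)/def2-SVP, in electronic energy.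

Where does the step lead? The path ends with a reaction energy of -36.0 kcal/mol in electronic energy between the minima at the two ends of the path at B3LYP-D3(BJ)/def2-SVP in the gas phase. The step shows a reaction energy of -39.9 kcal/mol in electronic energy between the minima at the two ends of the path at ωB97M-V/def2-TZVP//B3LYP-D3(BJ)/def2-SVP in the gas phase. I also find a reaction energy of -49.3 kcal/mol in electronic energy between the separate, relaxed molecules of the two sides at ωB97M-V/def2-TZVP//B3LYP-D3(BJ)/def2-SVP in the gas phase. The blind forecast of -42.0 kcal/mol for the reaction energy in electronic energy between the separate, relaxed molecules of the two sides at ωB97M-V/def2-TZVP//B3LYP-D3(BJ)/def2-SVP in the gas phase proved 7.3 kcal/mol too high.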